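`C[C:4](c1c(F)c(F)c(F)c(F)c1F)=[CH2:8].C[C:5](=[O:7])[O:1][OH:6]>>C[C@:4]1(c2c(F)c(F)c(F)c(F)c2F)[CH2:8][O:6]1.C[C:5]([OH:7])=[O:1]`

`CCC[C:4](C)=[CH2:8].C[C:5](=[O:7])[O:1][OH:6]>>CCC[C@@:4]1(C)[CH2:8][O:6]1.C[C:5]([OH:7])=[O:1]`

The pair shown is made of two reactions of a single class: each time, from left to right as drawn, an epoxidation of an alkene by a peracid (the Prilezhaev reaction).

One group differs between the two: pentafluorophenyl in the pentafluorophenyl member, propyl in the propyl member. Each left-hand side holds two molecules. One is an alkene whose methylene end, C8, is double-bonded to C4, and C4 also carries a methyl group and the varied group. The other is peracetic acid, the same in both members: C5 has O7 as its carbonyl oxygen and O1 as its single-bonded oxygen, O1 is bonded to O6, and O6 carries H6. Each right-hand side again holds two molecules: an epoxide, whose three-membered ring is made of C4, C8 and O6, and acetic acid, in which O1 is now the carbonyl oxygen on C5 and O7 is the hydroxyl oxygen carrying the former H6.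

For both members, three new bonds stand on the right-hand side: C8-O6, C4-O6 and H6-O7. O6-H6 and O6-O1 are lost. C8-C4 drops to a single bond, C5-O7 drops to a single bond, and O1-C5 rises to a double bond. The varied group sits directly on C4 on each side, so it stands on an atom whose bonds change: on an alkene carbon at the left, on a ring carbon of the epoxide at the right.

Both reaction energies are defined alike: the difference between the separate, relaxed molecules of the two sides, with the left-hand side subtracted; what is compared throughout is the electronic reaction energy in the gas phase; lower means further towards the negative; at 1.0 kcal/mol or less apart, two reaction energies are too close to call; at neither level is a structure relaxed again: reactants and products stand as optimised at B3LYP-D3(BJ)/def2-SVP.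

The reaction energies at B3LYP-D3(BJ)/def2-SVP are -47.7 kcal/mol (the pentafluorophenyl member) and -49.2 kcal/mol (the propyl member): the propyl member is lower in reaction energy by 1.5 kcal/mol.

At B3LYP-D3(BJ)/def2-TZVP the pentafluorophenyl member shows a reaction energy of -44.9 kcal/mol, the propyl member one of -46.4 kcal/mol, so that the propyl member lies 1.5 kcal/mol lower.

On paper, the propyl member's reaction forwards and the pentafluorophenyl member's backwards add up to an exchange, whose energy is the propyl member's reaction energy less the pentafluorophenyl member's.

From B3LYP-D3(BJ)/def2-SVP to B3LYP-D3(BJ)/def2-TZVP, +2.8 kcal/mol is the shift of the pentafluorophenyl member's reaction energy and +2.8 kcal/mol that of the propyl member's: the difference stays at -1.5 kcal/mol, the same to the tenth.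

In this class, where 756 pairs of 492 reactions are counted, this change of level shifts a reaction energy by 2.8 kcal/mol and the difference within a pair by 0.2 kcal/mol, median sizes; in eight pairs out of ten the difference changes by at most 0.5 kcal/mol; a lower member is named at B3LYP-D3(BJ)/def2-SVP in 418 pairs; at B3LYP-D3(BJ)/def2-TZVP that member stays lower in 401, gives way in none, and the call is too close in 17; the pairs counted for the class include this pair.

In the case of one more pair from this class, take the difference at B3LYP-D3(BJ)/def2-TZVP to be its value at B3LYP-D3(BJ)/def2-SVP: within 0.5 kcal/mol of that value eight times out of ten; the ranking is kept in 401 of 418 ranked pairs; single reaction energies are shifted at least twice as much, 2.8 kcal/mol against 0.2 kcal/mol in the median; what is measured is the change of level, not the error of either level.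

In this pair the difference is the same to the tenth at both settings, within the rule's 0.5 kcal/mol; and the propyl member keeps the lower reaction energy from B3LYP-D3(BJ)/def2-SVP to B3LYP-D3(BJ)/def2-TZVP.

How often such an estimate holds was counted on some computed cases of the class; for further cases it may hold less often.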